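Start with the groups as drawn in `CC[C:5](=[O:6])/[C:4](F)=[C:1](/C)[O:9][SiH:3](C)C>>CC/[C:5]([O:6][SiH:3](C)C)=[C:4](\F)[C:1](C)=[O:9]`: C5 carries an ethyl group and a carbonyl oxygen, O6; next to it, C4 carries a fluorine; C1 carries a methyl group and O9; and O9 carries the silyl group, whose silicon, Si3, bears one hydrogen and two methyl groups.

The step drawn here, read from left to right, is a 1,5-shift of a silyl group between the two oxygens of a silyl enol ether of a 1,3-dicarbonyl compound.

What is the reactant, then? A silyl enol ether: the ketone carbonyl at C5 is joined through C4 to the carbon-carbon double bond between C4 and C1, and O9 on C1 is the enol oxygen. Read the five atoms O6, C5, C4, C1 and O9 as a chain, and C4, with its fluorine, is the middle atom.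

Which bonds have to change? The silicon is bonded to O9 on the left and to O6 on the right, so O6-Si3 forms and O9-Si3 breaks. The chain between the two oxygens is redrawn as well: C5-C4 rises to a double bond and C1-O9 rises to a double bond, and O6-C5 drops to a single bond and C4-C1 drops to a single bond.

What is new on the right? O6 now bears the silyl group, C5 with its ethyl group is now the enol carbon, and C1 with its methyl group is now the ketone carbon. The two ends of the chain differ, ethyl at C5 and methyl at C1, so the product is an isomer of the reactant and a different compound.

Both barriers are electronic energies in the gas phase, counted from the reactant at its lowest located minimum, on geometries from B3LYP-D3(BJ)/def2-SVP. This step's barrier reads 9.6 kcal/mol at B3LYP-D3(BJ)/def2-SVP and 10.4 kcal/mol at B3LYP-D3(BJ)/def2-TZVP, a move by +0.8 kcal/mol. The class's own record, 49 steps computed alike: a median move of +0.8 kcal/mol, eight of ten from +0.2 kcal/mol to +1.5 kcal/mol: this step lies inside that span. Add the class's median to a barrier at B3LYP-D3(BJ)/def2-SVP: in eight of ten or more of these steps the sum lay within 0.7 kcal/mol of the barrier at B3LYP-D3(BJ)/def2-TZVP; on a next step of the class allow for as much. Held against this step: the sum, 10.4 kcal/mol, lies 0.0 kcal/mol from the barrier at B3LYP-D3(BJ)/def2-TZVP, 10.4 kcal/mol: inside the allowance.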